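The forecaster could see the structures and the bonds that change, along with the level and the medium; it could see no number of the calculation. The reaction as drawn is `C[C:2](=O)[OH:5].CC1C[CH:1]1C>>CC1C[C:1]1(C)[C:2](C)=O.[OH2:5]`. Partner A is `CC1C[CH:1]1C`, which bears C1 and H1, and partner B is `C[C:2](=O)[OH:5]`, which bears C2 and O5.

What do the drawings themselves say? C1 stands in a three-membered ring and carries a methyl group and H1. C2 is the carbonyl carbon of the acid, and O5 is its hydroxyl oxygen. Two bonds form, C1-C2 and H1-O5, and two bonds break, C1-H1 and C2-O5. The hydroxyl group leaves C2 and takes H1 with it, so water comes off and an acetyl group stays on C1.

How hard should this exchange be? The forecaster reasoned that nothing in these substrates would soften the step. The forecaster judged C1-H1 to be a strong and unpolarized bond. The forecaster argued that the hydroxyl group would be a poor leaving group unless protonated and that here the proton would have to come from a carbon. The four reacting atoms would have to be forced into a rhombus with badly bent partial bonds. The forecaster inferred its figure for the barrier from these points.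

What should the transition state look like? The forecaster reasoned that C2-O5 would have to stretch until O5 could swing away from C2 toward H1 and accept the hydrogen. For H1-O5 the forecaster pictured a fairly advanced bond, with the hydrogen roughly midway but somewhat closer to oxygen. The forecaster reasoned that the difficult bond-breaking would be largely accomplished before the new C1-C2 bond was well formed, and it concluded that the transition state would be late.

So how high is the climb? The level is ωB97M-V/def2-TZVP//B3LYP-D3(BJ)/def2-SVP in the gas phase and the energies are given in electronic energy, unless something else is named; a barrier is counted from the complex of the two partners. The climb can be split into the deformation of each partner and the interaction between them. The 31.3 kcal/mol of electronic energy to distort partner A, the 46.5 kcal/mol of electronic energy to distort partner B and the electronic interaction energy of -7.8 kcal/mol between them add up to the barrier of 70.0 kcal/mol in electronic energy above the separated molecules at B3LYP-D3(BJ)/def2-SVP in the gas phase. The electronic distortion energy of partner A at B3LYP-D3(BJ)/def2-SVP in the gas phase, 31.3 kcal/mol, is smaller than that of partner B, 46.5 kcal/mol. For the step itself the calculation gives a 77.3 kcal/mol barrier in electronic energy above the complex of the two partners at ωB97M-V/def2-TZVP//B3LYP-D3(BJ)/def2-SVP in the gas phase. The blind forecast of 78.0 kcal/mol for the barrier in electronic energy above the complex of the two partners at ωB97M-V/def2-TZVP//B3LYP-D3(BJ)/def2-SVP in the gas phase came out 0.7 kcal/mol too high, which counts as a hit.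

What lies at the far end of the path? The two minima are separated by a 6.8 kcal/mol reaction energy in electronic energy between the minima at the two ends of the path at ωB97M-V/def2-TZVP//B3LYP-D3(BJ)/def2-SVP in the gas phase.

What kind of path joins them? The path runs in one stage, and its saddle point has a single imaginary frequency of 1449i cm-1. Which atoms carry that motion? C1-H1 makes up 51% of the stretching of the four forming and breaking bonds in the imaginary mode, and H1-O5 makes up 47% of the stretching of the four forming and breaking bonds in the imaginary mode. The heavy-atom bonds have small parts in it: C1-C2 makes up 1% of the stretching of the four forming and breaking bonds in the imaginary mode, and C2-O5 makes up 1% of the stretching of the four forming and breaking bonds in the imaginary mode.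

How long are the bonds at that saddle point? Begin with the bond that loses its hydrogen: partner A has C1-H1 at 1.10 Å at the reactant end of the path, and the optimised saddle point has C1-H1 at 1.33 Å at the transition state. The new carbon-carbon bond comes next, with C1-C2 at 1.51 Å at the product end of the path in the ketone and C1-C2 at 1.99 Å at the transition state in the optimised saddle point.

The oxygen-hydrogen bond of the water is the next question. The path closes with H1-O5 at 0.97 Å at the product end of the path, and the saddle point has H1-O5 at 1.27 Å at the transition state. The forecast of 1.25 Å for H1-O5 came out 0.02 Å too short, which counts as a hit.

And the bond that the acid gives up? Partner B starts with C2-O5 at 1.35 Å at the reactant end of the path, and the saddle point has C2-O5 at 1.77 Å at the transition state. The forecast of 1.95 Å for C2-O5 came out 0.18 Å too long.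

Which way does charge travel between the partners? The bond orders are of Wiberg's kind, in the IAO basis and the charges are IAO charges, at B3LYP-D3(BJ)/def2-SVP. The gap from the HOMO of partner B to the LUMO of partner A at B3LYP-D3(BJ)/def2-SVP, 9.4 eV, is larger than the gap from the HOMO of partner A to the LUMO of partner B at B3LYP-D3(BJ)/def2-SVP, 7.5 eV. Partner A has given up 0.19 e of charge at the transition state, and partner B has taken up 0.19 e of charge at the transition state.

How far has each bond come, then? The saddle point carries a C1-C2 bond order of 0.42 at the transition state and an H1-O5 bond order of 0.36, beside a C1-H1 bond order of 0.39 and a C2-O5 bond order of 0.49. C1-C2 has covered 43% of the way to its product bond order, and H1-O5 has covered 41% of the way to its product bond order. C1-H1 has covered 58% of the way to its product bond order, and C2-O5 has covered 55% of the way to its product bond order. C1-H1 is further along than C1-C2 at the transition state. Along the path C2-O5 and H1-O5 change together. On average the four forming and breaking bonds stand at 49% of their change in bond order at the transition state. The blind forecast that the transition state would be late does not hold: the saddle point is central.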